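The 3-cyanophenyl member: `N#Cc1cccc([C:2]2([C:8](=O)[N:9]=[N+:1]=[N-:3])CCC2)c1>>N#Cc1cccc([C:2]2([N:9]=[C:8]=O)CCC2)c1.[N:1]#[N:3]`

The 1,3-dioxolan-2-yl member: `O=[C:8]([N:9]=[N+:1]=[N-:3])[C:2]1(C2OCCO2)CCC1>>[N:3]#[N:1].O=[C:8]=[N:9][C:2]1(C2OCCO2)CCC1`

One class holds both reactions shown: taken from left to right as drawn, either one is a Curtius rearrangement.

Both reactions share one frame. On the left-hand side of each stands a single molecule in which C2, a member of a four-membered carbocycle, bears the carbonyl carbon C8, and C8 carries an oxygen atom and the azide chain N9, N1, N3. The right-hand side of each holds two molecules: an isocyanate, with C2 joined to N9 and N9 joined to C8, and dinitrogen, made up of N1 and N3. The right-hand side has one bond that the left-hand side lacks: C2-N9 forms. Two bonds are gone: C2-C8 breaks and N9-N1 breaks. Two bonds remain with a new multiplicity as drawn: C8-N9 rises to a double bond, and N1-N3 rises to a triple bond. The one group changed is the remaining substituent on C2. In the 3-cyanophenyl member it is a benzene ring joined to C2 through a ring carbon, with the cyano group meta to that junction. In the 1,3-dioxolan-2-yl member it is a five-membered ring with two oxygen atoms, joined to C2 through the ring carbon between those oxygens. On both sides of each reaction this group stands directly on C2, an atom whose bonds change; it is next to C8 on the left-hand side and next to N9 on the right-hand side.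

The reaction energies compared are electronic ones, for the gas phase; both reaction energies are defined alike: the difference between the separate, relaxed molecules of the two sides, with the left-hand side subtracted; at neither level is a structure relaxed again: reactants and products stand as optimised at B3LYP-D3(BJ)/def2-SVP; two reaction energies within 1.0 kcal/mol of each other are too close to call; otherwise the more negative one is named as the lower.

The 3-cyanophenyl member's reaction energy at M06-2X/def2-TZVP amounts to -52.2 kcal/mol, the 1,3-dioxolan-2-yl member's to -58.0 kcal/mol, so that the 1,3-dioxolan-2-yl member lies 5.8 kcal/mol lower.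

Taken at ωB97M-V/def2-TZVP, the reaction energy is -52.6 kcal/mol in the 3-cyanophenyl member's case and -58.1 kcal/mol in the 1,3-dioxolan-2-yl member's: the 1,3-dioxolan-2-yl member is lower in reaction energy by 5.5 kcal/mol.

The difference, the 1,3-dioxolan-2-yl member's reaction energy less the 3-cyanophenyl member's, is itself a reaction energy: that of a formal exchange, the 1,3-dioxolan-2-yl member's reaction run forwards and the 3-cyanophenyl member's run backwards.

On going from M06-2X/def2-TZVP to ωB97M-V/def2-TZVP the reaction energy of the 3-cyanophenyl member shifts by -0.4 kcal/mol, the one of the 1,3-dioxolan-2-yl member by -0.1 kcal/mol; the difference was -5.8 kcal/mol and becomes -5.5 kcal/mol: a change of 0.3 kcal/mol.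

For 297 pairs from 203 reactions of the class, one reaction energy shifts by 0.2 kcal/mol and a pair's difference by 0.1 kcal/mol (median sizes); in eight pairs out of ten the difference changes by 0.3 kcal/mol at most; a lower member is named at M06-2X/def2-TZVP in 143 pairs; at ωB97M-V/def2-TZVP that member stays lower in 138, gives way in none, and the call is too close in 5; that count includes this pair.

For one more pair from the class, the difference at ωB97M-V/def2-TZVP can be put equal to the one at M06-2X/def2-TZVP, a rule that is off by 0.3 kcal/mol or less eight times out of ten; of the 143 ranked pairs the ranking survives in 138; single reaction energies are shifted at least twice as much, 0.2 kcal/mol against 0.1 kcal/mol in the median; the 0.3 kcal/mol reflects how the differences scatter, not how accurate either level is.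

This pair: a change of 0.3 kcal/mol in the difference, within the 0.3 kcal/mol that covers eight pairs in ten; and the 1,3-dioxolan-2-yl member keeps the lower reaction energy from M06-2X/def2-TZVP to ωB97M-V/def2-TZVP.

How often such an estimate holds was counted on some computed cases of the class; for further cases it may hold less often.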